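In `C[C:8](C[N:2](C)[CH2:9]C)=[O:6]>>C[C:8]1([O:6][CH2:9]C)C[N:2]1C`, N2-C8 and C9-O6 have to form and C9-N2 has to break: what barrier does this step carry, and what margin belongs to an estimate for a further step of its class? The class of this step gathers steps that start from one molecule, drawn from two public data sets and recomputed at one level, in each of which, as here, a carbon-nitrogen bond forms, a carbon-oxygen bond forms, a carbon-nitrogen bond breaks and a carbon-oxygen double bond becomes a single bond. For the class it counts which bonds change and which of them share an atom, nothing else in the molecule; no member has more than 9 non-hydrogen atoms. The reactant `C[CH2:9][N:2](C)C[C:8](C)=[O:6]` holds an amine and a ketone in one open chain. N2 is a tertiary nitrogen with three carbon substituents: a methyl group, an ethyl group attached through its methylene carbon C9, and a methylene group that joins N2 to the carbonyl carbon C8. C8 carries a methyl group besides that methylene and is double-bonded to O6. The ethyl group changes its partner: C9-N2 breaks and C9-O6 forms at the same carbon, C9. C8-O6 drops to a single bond, and N2-C8 forms between two atoms that the methylene group already links. At the saddle point the reacting atoms form a ring of four atoms. The product `C[CH2:9][O:6][C:8]1(C)C[N:2]1C` is an aziridine, its new three-membered ring made of N2, C8 and the methylene carbon. C8 now bears the two ring neighbours, its methyl group and the ethoxy oxygen O6, and N2 keeps its methyl group outside the ring. The two barriers are taken from the minimum at the reactant end of the path; one level serves throughout, B3LYP-D3(BJ)/def2-SVP in the gas phase, for geometries and harmonic frequencies too; in this class one molecule passes through the saddle point. At absolute zero the vibrations still hold energy, the zero-point energy; its change up to the saddle point corrects the electronic barrier. With zero-point energy the barrier of this step reads 86.4 kcal/mol, in electronic energy 89.1 kcal/mol: they differ by the correction, -2.7 kcal/mol. Over 104 counted steps of the class: a median correction of -1.8 kcal/mol, -3.2 kcal/mol to -0.8 kcal/mol for four in five; this step's correction lies inside that range. To estimate a further step of this class, take 1.8 kcal/mol off its electronic barrier and expect to be within 1.4 kcal/mol, as for at least four in five counted steps. Here: 87.3 kcal/mol with the median correction, 86.4 kcal/mol by the calculation: 0.9 kcal/mol apart, inside the margin.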